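On seeing `[CH2:9]=[O+:2][O-:8].O=C1CC[CH:4]=[C:1]1Br>>O=C1CC[C@@H:4]2[CH2:9][O:2][O:8][C@:1]12Br`, the forecaster reasoned that the step should be strongly exothermic, with two new bonds gained at the cost of the pi bonds of both partners.

As drawn, from left to right, this step is a 1,3-dipolar cycloaddition of a carbonyl oxide to an alkene.

Partner A is `[CH2:9]=[O+:2][O-:8]`, which bears O2, O8 and C9, and partner B is `O=C1CC[CH:4]=[C:1]1Br`, which bears C1 and C4.

The ring of partner B has five members, and its ketone carbon stands beside the carbon that bears the bromine. That bromine sits on C1, and C4 is the other end of the ring's double bond. Two bonds form, C9-C4 and O8-C1, while the drawn double bonds C9-O2 and C4-C1 each drop to a single bond. The product keeps the ring of partner B and fuses to it a second five-membered ring that holds two adjacent oxygens.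

The forecaster mistakenly pictured C9 as the nucleophilic end of the dipole and O8 as its electrophilic end, whereas in a carbonyl oxide the terminal oxygen is the nucleophilic end and the carbon the electrophilic one. It reasoned that C4, the beta carbon of the enone, should be electron-poor, and that C1 should be the more electron-rich end of the double bond. The forecaster inferred that the carbon-carbon bond should run ahead of the oxygen-carbon bond. It judged that the bromine on C1 should further retard closure of O8-C1. The forecaster thought carbonyl oxides to be high-energy dipoles with a small frontier-orbital gap toward electron-poor alkenes. It expected a low barrier above the pre-reaction complex for that reason. Because the dipole should be so reactive and the step so exothermic, the forecaster concluded that the transition state should be early. It expected long forming bonds, and it expected the oxygen-carbon distance to exceed the carbon-carbon distance.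

Turning to the calculation, the saddle point has a single imaginary frequency of 215i cm-1, and the path has a single stage.

The energies need a common footing: barriers are counted from the complex of the two partners; unless something else is named they are given in electronic energy with zero-point energy, in the gas phase, at PBE0-D3(BJ)/def2-TZVP//B3LYP-D3(BJ)/def2-SVP. On the orbital side, the gap from the HOMO of partner A to the LUMO of partner B at B3LYP-D3(BJ)/def2-SVP, 5.0 eV, is larger than the gap from the HOMO of partner B to the LUMO of partner A at B3LYP-D3(BJ)/def2-SVP, 4.5 eV. The cost of deforming the two molecules enters next, since the electronic distortion energy of partner B at B3LYP-D3(BJ)/def2-SVP in the gas phase, 2.5 kcal/mol, is smaller than that of partner A, 3.8 kcal/mol. Against that cost stands an electronic interaction energy of -13.3 kcal/mol between the two distorted partners at the transition state at B3LYP-D3(BJ)/def2-SVP in the gas phase. For the step from end to end the calculation arrives at a reaction energy in electronic energy with zero-point energy between the minima at the two ends of the path at PBE0-D3(BJ)/def2-TZVP//B3LYP-D3(BJ)/def2-SVP in the gas phase that comes to -51.2 kcal/mol.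

The climb itself is a barrier in electronic energy with zero-point energy above the complex of the two partners at PBE0-D3(BJ)/def2-TZVP//B3LYP-D3(BJ)/def2-SVP in the gas phase that comes to 5.7 kcal/mol. The blind forecast of 7.0 kcal/mol for the barrier in electronic energy with zero-point energy above the complex of the two partners at PBE0-D3(BJ)/def2-TZVP//B3LYP-D3(BJ)/def2-SVP in the gas phase lies 1.3 kcal/mol over the calculated value and counts as a hit.

The geometry of the saddle point comes next. The optimised structure has a C9-C4 distance of 2.33 Å at the transition state, and the forecast of 2.15 Å for C9-C4 is 0.18 Å shorter than the calculated value.

For the other new bond the structure shows an O8-C1 distance of 2.51 Å. The forecast of 2.45 Å for O8-C1 is 0.06 Å shorter than the calculated value and counts as a hit.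

For comparison, the product end of the path has a C9-C4 distance of 1.52 Å at the product end of the path and an O8-C1 distance of 1.38 Å.

How far the bonds have come is a question of bond orders, and charges are IAO charges and bond orders are Wiberg bond orders in the IAO basis, at B3LYP-D3(BJ)/def2-SVP. The two forming bonds appear as C9-C4 with a bond order of 0.24 at the transition state and O8-C1 with a bond order of 0.13. The two drawn double bonds appear as C9-O2 with a bond order of 1.41 and C4-C1 with a bond order of 1.59. Between the partners, partner B has given up 0.04 e of charge at the transition state, and partner A has taken up 0.04 e of charge at the transition state. The calculation also assigns the saddle point a synchronicity of 0.67 at the transition state. On the way to the product, C9-C4 has covered 25% of the way to its product bond order at the transition state, and O8-C1 has covered 12% of the way to its product bond order. The two forming bonds have made 18% of their change in bond order on average.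

The blind forecast that the transition state would be early holds: the saddle point is early.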